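I start with the drawing: `[CH2:3]=[N+:6]=[N-:5].C1C[CH:7]=[C:1](C2OCCO2)C1>>C1C[C@@H:7]2[N:5]=[N:6][CH2:3][C@:1]2(C2OCCO2)C1`. C1 carries the dioxolane ring and belongs to the five-membered carbon ring. C7 is the other alkene carbon and bears one hydrogen. C3 is the methylene end of `[CH2:3]=[N+:6]=[N-:5]`, and N5 is its terminal nitrogen. I commit to the bonds. Two bonds form, C3-C1 and N5-C7. C1-C7 drops to a single bond. C3-N6 drops to a single bond. The new ring holds C1, C7, N5, N6 and C3, five atoms.

As drawn, from left to right, this step is a 1,3-dipolar cycloaddition of a diazo compound to an alkene.

What should the climb cost? The forecaster reasoned that the alkene had little activation beyond the dioxolane group. It argued that the substitution at C1 would push the barrier up. It thought the approach to the ring face beside that group would add to the cost. For the energy released, the forecaster reasoned that two pi bonds traded for two sigma bonds would make the step strongly exothermic. It thought the new quaternary carbon and the fused framework would trim that release somewhat.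

Now I turn to the calculation. Unless something else is named, an energy here is an electronic energy at ωB97M-V/def2-TZVP on geometries from B3LYP-D3(BJ)/def2-SVP in the gas phase and a barrier is counted from the separated molecules. The saddle point stands at a barrier of 15.4 kcal/mol above the separated molecules, in electronic energy at ωB97M-V/def2-TZVP//B3LYP-D3(BJ)/def2-SVP in the gas phase. The blind forecast of 22.0 kcal/mol for the barrier in electronic energy above the separated molecules at ωB97M-V/def2-TZVP//B3LYP-D3(BJ)/def2-SVP in the gas phase was 6.6 kcal/mol too high.

That is the bare electronic energy, and I go through the other kinds one at a time. Zero-point energy is the vibrational energy that a molecule keeps even at the bottom of its potential well. With that term I arrive at a barrier of 17.3 kcal/mol above the separated molecules, in electronic energy with zero-point energy at ωB97M-V/def2-TZVP//B3LYP-D3(BJ)/def2-SVP in the gas phase. Next I take a barrier of 16.3 kcal/mol above the separated molecules, in enthalpy at ωB97M-V/def2-TZVP//B3LYP-D3(BJ)/def2-SVP in the gas phase. Then I pass to a barrier of 29.7 kcal/mol above the separated molecules, in free energy (harmonic, 1 atm) at ωB97M-V/def2-TZVP//B3LYP-D3(BJ)/def2-SVP in the gas phase. The treatment of the low modes brings me to a barrier of 29.7 kcal/mol above the separated molecules, in free energy (low modes after Grimme, 1 atm) at ωB97M-V/def2-TZVP//B3LYP-D3(BJ)/def2-SVP in the gas phase. The standard state is my last switch, and I write a barrier of 27.8 kcal/mol above the separated molecules, in free energy (low modes after Grimme, 1 M) at ωB97M-V/def2-TZVP//B3LYP-D3(BJ)/def2-SVP in the gas phase.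

Every count so far began at the separated molecules. The two partners can also lie together in a complex at the reactant end of the path. From that complex I find a barrier of 20.1 kcal/mol above the complex of the two partners, in electronic energy at ωB97M-V/def2-TZVP//B3LYP-D3(BJ)/def2-SVP in the gas phase. The same zero also carries a barrier of 22.9 kcal/mol above the complex of the two partners, in free energy (low modes after Grimme, 1 atm) at ωB97M-V/def2-TZVP//B3LYP-D3(BJ)/def2-SVP in the gas phase.

Now I follow the step to its end. I note a -43.3 kcal/mol reaction energy between the separate, relaxed molecules of the two sides, in electronic energy at ωB97M-V/def2-TZVP//B3LYP-D3(BJ)/def2-SVP in the gas phase. The blind forecast of -32.0 kcal/mol for the reaction energy in electronic energy between the separate, relaxed molecules of the two sides at ωB97M-V/def2-TZVP//B3LYP-D3(BJ)/def2-SVP in the gas phase was 11.3 kcal/mol too high. I record a -38.6 kcal/mol reaction energy between the minima at the two ends of the path, in electronic energy at ωB97M-V/def2-TZVP//B3LYP-D3(BJ)/def2-SVP in the gas phase. I also keep a -31.4 kcal/mol reaction energy between the minima at the two ends of the path, in electronic energy at B3LYP-D3(BJ)/def2-SVP in the gas phase.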